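What bonds change in `C[C:3]1=[C:9](C)[C@H:1](c2ccco2)[C:2]1=O>>C[C:3](/[C:9](C)=[CH:1]/c1ccco1)=[C:2]=O`, and what barrier does this step have in each setting computed?

The reactant is a four-membered carbon ring with a ketone group and a double bond in it. The carbonyl carbon is C2, and its two neighbours in the ring are C1 and C3. C1 is the one saturated ring carbon: it carries a hydrogen and a furyl group, joined through the furan carbon next to the furan oxygen, and it is a stereocentre as drawn. C3 and C9 are the two alkene carbons, each with a methyl group, and the bond from C9 to C1 closes the ring. No second reactant is drawn, so the step is a rearrangement of one molecule.

The product has the same atoms in an open chain that runs C1, C9, C3, C2. In it C2 stands between its oxygen and C3, with a double bond on each side: this is a ketene. C3 carries its methyl group and is bonded to C9. C9 carries its methyl group and a double bond to C1, and C1 holds the hydrogen and the furyl group. The stereocentre is gone. The furan ring and the two methyl groups are drawn unchanged on both sides.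

Setting the two drawings side by side gives the changes. C2-C1 breaks. C2-C3 rises to a double bond. C9-C1 rises to a double bond. C3-C9 drops to a single bond. One bond breaks and none forms, and the ring opens at the bond between the carbonyl carbon and the carbon bearing the furyl group. What remains to be asked is how high the barrier to this opening stands.

Energies are electronic, at B3LYP-D3(BJ)/def2-SVP; the barrier is counted from the minimum at the reactant end of the path; each number in a solvent rests on single points at the gas-phase geometries and is set against the gas phase; 0.5 kcal/mol or less counts as about the same. For the opening of the ring, the calculation finds a barrier of 21.2 kcal/mol in the gas phase. In acetonitrile the conductor-like model raises the barrier by 1.9 kcal/mol and SMD raises it by 2.2 kcal/mol. In toluene the conductor-like model raises the barrier by 1.1 kcal/mol and SMD raises it by 1.5 kcal/mol. In the conductor-like model the barrier comes out 0.8 kcal/mol higher in acetonitrile than in toluene. By charge is meant the IAO charge. The labelled atoms are the ring carbons of the reactant as drawn, C1, C2, C3 and C9: C2-C1 breaks, C2-C3 and C9-C1 rise to double bonds, and C3-C9 drops to a single bond. Signs aside, the labelled atoms bear 0.15 e more charge at the transition state than at the reactant end of the path. Of every 100 steps computed alike whose labelled atoms bear over 0.10 e more charge, signs aside, at the transition state, acetonitrile in the conductor-like model lowers the barrier in 64, leaves it about the same in 20 and raises it in 16: this step is one of the 16 with the higher barrier; in SMD acetonitrile raises this step's barrier.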